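What could the forecaster see, and what was hidden from it? It had the two drawn structures, `[H]/N=[CH:6]/[CH:2]=[C:9](O)O` and `N=[C:6]=[CH:2][CH:9](O)O`, the list of bonds that change, the method and the medium. It had no energy, no length and no bond order from the calculation.

What do the drawings alone say? H6 sits on C6 in the reactant and on C9 in the product. C6-H6 breaks and C9-H6 forms. C6 and C9 are both bonded to C2 and share no bond with each other, so the reacting atoms H6, C6, C2 and C9 make a ring of four. C9 carries two hydroxyl groups on both sides of the arrow.

What did the forecaster make of this? The forecaster reasoned that a hydrogen bridging two carbons that are not bonded to each other would be costly to hold in a ring of four atoms. It reasoned that the two carbon orbitals sharing the hydrogen would be poorly aligned. It thought that the conjugated system would be disrupted while the hydrogen sits between the carbons. The forecaster expected the hydroxyl groups and the imine nitrogen to ease the cost somewhat. The forecaster judged that the product should be the costlier side, and it expected the forming bond to be the shorter of the two at the saddle point. On the position of the transition state, the forecaster guessed central.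

Where does H6 sit at the saddle point? The calculation gives C9-H6 at 1.54 Å and C6-H6 at 1.39 Å at the transition state. Lengths of two different bonds say only so much, and a second yardstick needs its definition: charges are IAO charges and bond orders are Wiberg bond orders in the IAO basis, at B3LYP-D3(BJ)/def2-SVP on the data set's geometries. On that yardstick the calculation gives a bond order of 0.36 for C9-H6 at the transition state and a bond order of 0.48 for C6-H6. As shares of each bond's own change: C9-H6 stands at 39% of its change in bond order, and C6-H6 stands at 49% of its change in bond order. What of the carbon skeleton? The calculation finds a bond order of 1.49 for C2-C6 and a bond order of 1.11 for C9-C2.

How high is the saddle point? Before any figure, the convention has to be known: energies are given in electronic energy at B3LYP-D3/TZVP in the gas phase, unless something else is named, and a barrier is counted from the reactant as the data set optimised it on its own. The energies are the RGD1 data set's own, at B3LYP-D3/TZVP; the set assigned the saddle point to this reaction with a trained classifier and reports no path followed from it at a DFT level; bond orders and charges are ours, at B3LYP-D3(BJ)/def2-SVP on the data set's geometries. The calculation then gives a 70.0 kcal/mol barrier in electronic energy at B3LYP-D3/TZVP in the gas phase (above the reactant as the data set optimised it on its own). For the balance between the two sides it gives a reaction energy of 11.6 kcal/mol in electronic energy at B3LYP-D3/TZVP in the gas phase (between the molecules of the two sides, each as the data set optimised it on its own). The way back has a reverse barrier of 58.4 kcal/mol in electronic energy at B3LYP-D3/TZVP in the gas phase (above the product as the data set optimised it on its own).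

Now the guesses, one at a time. On the height: the blind forecast of 64.0 kcal/mol for the barrier in electronic energy at B3LYP-D3/TZVP in the gas phase (above the reactant as the data set optimised it on its own) came out 6.0 kcal/mol too low. On the forming bond: the blind forecast of 1.36 Å for C9-H6 at the transition state came out 0.18 Å too short. On the breaking bond: the forecast of 1.42 Å for C6-H6 came out 0.03 Å too long, which counts as a hit. On the position of the saddle point: the blind forecast that the transition state would be central holds: the saddle point is central.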